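In `[CH2:8]=[CH:3]/[CH:4]=[CH:6]/COC/[CH:9]=[CH:7]/C(F)(F)F` a diene and an alkene hang on the same chain. C8 is the free methylene end of the diene, which runs through C3 and C4 to C6; C6 carries the methylene group that leads to the ether oxygen. On the other side of that oxygen a second methylene group is attached to C9, and C9 is doubly bonded to C7, the carbon that bears the trifluoromethyl group. With labels the step reads `FC(F)(F)/[CH:7]=[CH:9]/COC/[CH:6]=[CH:4]/[CH:3]=[CH2:8]>>FC(F)(F)[C@@H:7]1[CH2:8][CH:3]=[CH:4][C@H:6]2COC[C@H:9]21`.

The drawn structures say which bonds must change. C8-C7 forms and C6-C9 forms. C8-C3, C4-C6 and C7-C9 each drop to a single bond, while C3-C4 rises to a double bond. The product `FC(F)(F)[C@@H:7]1[CH2:8][CH:3]=[CH:4][C@H:6]2COC[C@@H:9]12` therefore holds a cyclohexene made of the six labelled carbons, fused along C6-C9 to a five-membered ring that contains the ether oxygen. The trifluoromethyl group ends up on a ring carbon next to the ring fusion. The shape of the transition state is cis.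

The saddle point and the minima on both sides were optimised at B3LYP-D3(BJ)/def2-SVP in the gas phase; the other levels considered are single points on those structures. Two questions are open. How high is the barrier of this ring closure? And by how much does that number differ when the energies are taken at another level? A convention comes before any energy: unless something else is named, an energy here is an electronic energy at B3LYP-D3(BJ)/def2-SVP in the gas phase, and a barrier is counted from the reactant at its lowest located minimum.

The shifts are taken before the barriers, beginning with the level that keeps the name of the functional and exchanges the basis set. In the calculation, going from B3LYP-D3(BJ)/def2-SVP to B3LYP-D3(BJ)/6-31G(d)//B3LYP-D3(BJ)/def2-SVP, in electronic energy in the gas phase, lowers the barrier, counted from the reactant at its lowest located minimum, by 1.1 kcal/mol. For the next level in the series, going from B3LYP-D3(BJ)/def2-SVP to M06-2X/6-311+G(d,p)//B3LYP-D3(BJ)/def2-SVP, in electronic energy in the gas phase, raises the barrier, counted from the reactant at its lowest located minimum, by 3.1 kcal/mol. For the remaining one, going from B3LYP-D3(BJ)/def2-SVP to ωB97X-D/def2-SVP//B3LYP-D3(BJ)/def2-SVP, in electronic energy in the gas phase, raises the barrier, counted from the reactant at its lowest located minimum, by 3.5 kcal/mol.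

What is shown is limited to these levels and this one saddle point; which of the values is the right one is left open. As for the barriers themselves, in the same order, with the saddle point and the minima on both sides kept as optimised at B3LYP-D3(BJ)/def2-SVP, the barrier in electronic energy above the reactant at its lowest located minimum in the gas phase comes to 20.7 kcal/mol at B3LYP-D3(BJ)/def2-SVP, 19.6 kcal/mol at B3LYP-D3(BJ)/6-31G(d), 23.9 kcal/mol at M06-2X/6-311+G(d,p) and 24.2 kcal/mol at ωB97X-D/def2-SVP.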